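`Fc1ccc([C:9]2=[CH:6][C@@H:2]([SiH3:7])[CH:8]=[CH:1]2)cc1`

Si7-C8 is the bond to be made and Si7-C2 the bond to be broken in `Fc1ccc([C:9]2=[CH:6][C@@H:2]([SiH3:7])[CH:8]=[CH:1]2)cc1>>Fc1ccc([C:9]2=[CH:1][C@H:8]([SiH3:7])[CH:2]=[CH:6]2)cc1`. As drawn, from left to right, this step is a [1,5]-sigmatropic shift of a silyl group around a cyclopentadiene ring. C9 carries the fluorophenyl group, and the five-membered ring runs through C9, C6, C2, C8 and C1, with C6 between C9 and C2 and C1 between C9 and C8. C2 and C8 are direct neighbours in that ring, so the silyl group crosses one ring bond, and C2 and C8 stay joined. The drawn double bonds shift around the ring: C2-C6 rises to a double bond and C1-C9 rises to a double bond, whereas C8-C1 drops to a single bond and C9-C6 drops to a single bond. With the labels removed, the two sides have the same connectivity and opposite handedness at the carbon bearing the silyl group.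

The saddle point and the minima on both sides were optimised at B3LYP-D3(BJ)/def2-SVP, and every other level is a single point on those geometries. How high is this saddle point above the reactant, and how far does that figure differ from level to level? What energy separates the two sides at each level? What follows is electronic energy at B3LYP-D3(BJ)/def2-SVP in the gas phase wherever nothing else is named, with each barrier counted from the reactant at its lowest located minimum. For the passage of the silyl group from C2 to C8, the calculation finds a barrier of 14.4 kcal/mol in electronic energy above the reactant at its lowest located minimum at B3LYP-D3(BJ)/def2-SVP in the gas phase. One single point returns a barrier of 14.3 kcal/mol in electronic energy above the reactant at its lowest located minimum at ωB97X-D/def2-SVP//B3LYP-D3(BJ)/def2-SVP in the gas phase. The other, with a new functional and a new basis set, returns a barrier of 11.8 kcal/mol in electronic energy above the reactant at its lowest located minimum at M06-2X/def2-TZVP//B3LYP-D3(BJ)/def2-SVP in the gas phase.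

Now the two sides of the step. The optimised reactant and product give a 0.0 kcal/mol reaction energy in electronic energy between the separate, relaxed molecules of the two sides at B3LYP-D3(BJ)/def2-SVP in the gas phase. The first single point returns a 0.0 kcal/mol reaction energy in electronic energy between the separate, relaxed molecules of the two sides at ωB97X-D/def2-SVP//B3LYP-D3(BJ)/def2-SVP in the gas phase. The second returns a 0.0 kcal/mol reaction energy in electronic energy between the separate, relaxed molecules of the two sides at M06-2X/def2-TZVP//B3LYP-D3(BJ)/def2-SVP in the gas phase.

What separates each barrier from the one at the level of the geometries? In electronic energy in the gas phase, the change from B3LYP-D3(BJ)/def2-SVP to ωB97X-D/def2-SVP//B3LYP-D3(BJ)/def2-SVP moves the barrier, counted from the reactant at its lowest located minimum, by 0.1 kcal/mol, which counts as about the same. For the second single point, in electronic energy in the gas phase, the change from B3LYP-D3(BJ)/def2-SVP to M06-2X/def2-TZVP//B3LYP-D3(BJ)/def2-SVP lowers the barrier, counted from the reactant at its lowest located minimum, by 2.6 kcal/mol.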